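`C[Si-:4](C)[S@@H+:3]CCc1ccccc1Cl`

Two methyl groups sit on Si4, and H3 sits on S3, in the left-hand structure of `C[Si-:4](C)[S@@H+:3]CCc1ccccc1Cl>>C[SiH:4](C)[S:3]CCc1ccccc1Cl`.

As drawn, from left to right, this step is a shift of a hydrogen from sulfur to silicon in the Lewis adduct of a silylene with a single thiol molecule, the second half of the insertion into the S-H bond, computed in the gas phase.

What else does S3 carry? Besides H3 it bears a two-carbon chain, and that chain ends on a benzene ring with a chlorine on the ring carbon next to the point of attachment. S3 is also bonded to Si4, which brings it to three bonds, and it has a positive formal charge.

What does Si4 carry? Its two methyl groups and S3 make three bonds, and it has a negative formal charge. The two opposite charges stand on neighbouring atoms, and the molecule as a whole is neutral.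

Which bonds change? S3-H3 breaks and Si4-H3 forms, both in the same step. The two atoms that exchange H3 are neighbours, joined by Si4-S3.

What is new in the product, `C[SiH:4](C)[S:3]CCc1ccccc1Cl`? The new bond is Si4-H3. Si4 now bears the former H3, S3 and its two methyl groups, four bonds in all, and is neutral. S3 now bears Si4 and the chain, two bonds in all, and is neutral as well.

The two barriers are taken from the reactant at its lowest located minimum; one level serves throughout, B3LYP-D3(BJ)/def2-SVP, for geometries and harmonic frequencies too; free energies are for an ideal gas at 1 atm, 298.15 K; in this class one molecule passes through the saddle point. The Gibbs free energy of activation is the electronic barrier plus the changes in zero-point energy and thermal enthalpy, plus the entropy term, which is minus the temperature times the change in entropy. A barrier of 7.4 kcal/mol in free energy stands beside this step's electronic barrier of 9.3 kcal/mol: the correction is -1.9 kcal/mol. Over 141 counted steps of the class: a median correction of -2.2 kcal/mol, -2.8 kcal/mol to -1.7 kcal/mol for four in five; this step's correction lies inside that range. The rule to carry over: electronic barrier less 2.2 kcal/mol gives the barrier in free energy, within 0.6 kcal/mol for at least four in five counted steps. Here: 7.1 kcal/mol with the median correction, 7.4 kcal/mol by the calculation: 0.3 kcal/mol apart, inside the margin.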